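Class, here is the step on the board: `C[c:4]1[n:5][cH:10][cH:1][n:2][n:3]1.C/[CH:8]=[CH:6]/C=O>>C[C@@:4]12[N:5]=[CH:10][C@@H:1]([N:2]=[N:3]1)[C@H:8](C)[C@H:6]2C=O`. The forecaster thought that both molecules were short of electrons. It reasoned that three nitrogens did this to the ring and that a conjugated aldehyde did it to the other molecule.

The step drawn here, read from left to right, is a Diels-Alder reaction of an azine with an alkene. Partner A is `C[c:4]1[n:5][cH:10][cH:1][n:2][n:3]1`, which bears C1, N2, N3, C4, N5 and C10, and partner B is `C/[CH:8]=[CH:6]/C=O`, which bears C6 and C8.

Now read the labels with me. C4 carries the methyl group and sits between N3 and N5. C1 sits between N2 and C10. On partner B, C8 carries a methyl group and C6 carries the aldehyde. Two new bonds form, C1-C8 and C4-C6. C6-C8 drops to a single bond. N3-N2 rises to a double bond, and N5-C10 rises to a double bond, which leaves an azo bridge and an imine bridge in the product.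

What should you make of the barrier? The forecaster reasoned that the electronic mismatch would push it up. It reasoned that joining two molecules would cost entropy and that giving up the intact ring would cost still further. It concluded that the step was likely uphill in free energy and that the transition state would sit late.

And the two forming bonds, how should they compare? The forecaster argued that C1 was the more nucleophilic end of the ring. It judged C4 to be the more electrophilic end and hemmed in by its methyl group. It reasoned that C8 was the electrophilic end of partner B. It expected C1-C8 to be the shorter bond and C4-C6 to stay the longer one.

Now open the calculation. How high is the climb? Energies are given in free energy (harmonic, 1 M) at ωB97M-V/def2-TZVP//B3LYP-D3(BJ)/def2-SVP in the gas phase, unless something else is named, and a barrier is counted from the complex of the two partners. In the calculation, keeping the structures of the saddle point and of the minima on both sides as B3LYP-D3(BJ)/def2-SVP gave them, the barrier in free energy (harmonic, 1 M) above the complex of the two partners in the gas phase is 29.3 kcal/mol at B3LYP-D3(BJ)/def2-SVP, 28.3 kcal/mol at M06-2X/6-311+G(d,p), 31.5 kcal/mol at ωB97X-D/6-311+G(d,p), 32.9 kcal/mol at ωB97X-D/def2-TZVP and 30.0 kcal/mol at ωB97M-V/def2-TZVP. The blind forecast of 32.0 kcal/mol for the barrier in free energy (harmonic, 1 M) above the complex of the two partners at ωB97M-V/def2-TZVP//B3LYP-D3(BJ)/def2-SVP in the gas phase was 2.0 kcal/mol too high, which counts as a hit.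

Where do the frontier orbitals of the two molecules stand? Partner A has the HOMO of partner A at -6.4 eV at B3LYP-D3(BJ)/def2-SVP and the LUMO of partner A at -2.1 eV at B3LYP-D3(BJ)/def2-SVP. Partner B has the HOMO of partner B at -6.9 eV at B3LYP-D3(BJ)/def2-SVP and the LUMO of partner B at -1.7 eV at B3LYP-D3(BJ)/def2-SVP. Compare the two pairings across the partners: the gap from the HOMO of partner A to the LUMO of partner B at B3LYP-D3(BJ)/def2-SVP, 4.7 eV, and the gap from the HOMO of partner B to the LUMO of partner A at B3LYP-D3(BJ)/def2-SVP, 4.8 eV, are about the same.

How does the path run? The path runs in one stage.

For a yardstick on the two new bonds, the path ends with C4-C6 measuring 1.58 Å at the product end of the path and C1-C8 measuring 1.57 Å. Turn now to the saddle point, and take the bond at the methyl-bearing ring carbon: the optimised structure has C4-C6 measuring 2.21 Å at the transition state. The forecast of 2.42 Å for C4-C6 was 0.21 Å too long. Across the ring, the same structure has C1-C8 measuring 2.01 Å. For this second bond, the forecast of 2.12 Å for C1-C8 was 0.11 Å too long, which counts as a hit.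

How far have the bonds come? By bond order is meant the Wiberg bond order in the IAO basis, by charge the IAO charge, at B3LYP-D3(BJ)/def2-SVP. At the saddle point you find a C4-C6 bond order of 0.35 at the transition state and a C1-C8 bond order of 0.48. Inside the ring there stand an N3-N2 bond order of 1.67 and an N5-C10 bond order of 1.63, and the alkene bond of partner B shows a C6-C8 bond order of 1.36. Put on a scale from start to finish, C4-C6 stands at 38% of its change in bond order, and C1-C8 stands at 51% of its change in bond order. The two forming bonds have made 45% of their change in bond order on average. On the place of the saddle point along the path, the blind forecast that the transition state would be late does not hold: the saddle point is central.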